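Notes to self on this step: `Clc1c(Oc2ccc(Cl)cc2)ccc(NC(c2cccc([c:5]2[O-:2])SC)=O)c1.C[CH2:9][Br:8]>>c1(ccc(Oc2ccc(cc2Cl)NC(c2cccc([c:5]2[O:2][CH2:9]C)SC)=O)cc1)Cl.[Br-:8]`.

First thought on the structures: the forecaster pictured O2 attacking C9 from the side opposite the carbon-bromine bond. It reasoned that this nucleophile would be tamer than a simple alkoxide because its charge should spread into the ring. The ortho amide group was thought to withdraw further density. The forecaster argued that the amide hydrogen would bind O2 in a chelate, and that this contact would have to weaken as O2 gave up charge. The forecaster judged the methylthio group to offer little electronic help. The methyl branch at C9 should add a small penalty. The forecaster concluded that the chelated anion with its two ortho groups would need a few more kcal/mol than a plain phenoxide attacking a primary bromide. It reasoned that so weak a nucleophile would give a step close to thermoneutral, and it inferred a fairly central transition state. The forecaster expected C9-Br8 to be clearly stretched there and O2-C9 to lie well above its product length.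

Now the drawn structures themselves. In the substrate, O2 sits on ring carbon C5 and carries the formal negative charge. In the bromoethane, C9 is the methylene carbon bonded to Br8. In the product, O2-C9 is a new bond and Br8 stands alone as bromide.

The drawing shows a displacement of halide from an alkyl halide by an aryloxide.

Both geometries and energies rest on a neural network potential, OrbMol v2. Barriers start from the complex of both partners, in gas-phase electronic energy, where nothing else is named.

How high is the step? The calculation comes to a 21.7 kcal/mol barrier. The blind forecast of 20.0 kcal/mol for the barrier came out 1.7 kcal/mol too low. The path was followed from a single initial conformer.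

Next, the bonding at the saddle point. Bond orders (Wiberg) and charges were taken from GFN2-xTB. The computed structure there shows a bond order of 0.32 for O2-C9 at the saddle point, a bond order of 0.50 for C9-Br8 and a bond order of 1.28 for C5-O2. As for charge, the substrate has given up charge at the saddle point, and the bromoethane has taken up charge at the saddle point.

Lengths now. For the breaking bond, the optimised structures pair C9-Br8 at 1.97 Å at the reactant end with a C9-Br8 distance of 2.50 Å at the saddle. The guess of 2.42 Å for C9-Br8 was 0.08 Å too short. On the forming side, the computed geometries show O2-C9 at 1.47 Å at the end of the path and O2-C9 at 2.02 Å in the transition state. The forecast of 2.00 Å for O2-C9 turned out 0.02 Å too short. The potential mimics ωB97M-V with def2-TZVPD.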